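`C[C@]1(C2CC2)C[C@H:3]2[N:2]=[N:6][C@:7]1(C)[N:1]=[N:5]2`

Start with what the drawing shows. C7 carries a methyl group and sits next to a quaternary ring carbon that bears a second methyl group and a cyclopropyl group. C3 carries one hydrogen and sits next to a ring methylene. Each of these two carbons is bonded to both nitrogen bridges. The step as drawn is `C[C@]1(C2CC2)C[C@H:3]2[N:2]=[N:6][C@:7]1(C)[N:1]=[N:5]2>>C[C@]1(C2CC2)C[CH:3]=[N:2][N:6]=[C:7]1C.[N:5]#[N:1]`.

The step drawn here, read from left to right, is a retro-Diels-Alder loss of dinitrogen from the bicyclic adduct of an azine and an alkene.

C7-N1 and N5-C3 break, and the N1-N5 pair leaves as dinitrogen. C7-N6 and C3-N2 rise to double bonds, N1-N5 rises to a triple bond, N2-N6 drops to a single bond, and a six-membered ring remains.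

From these structures the climb should be easy. The forecaster reasoned that the two breaking bonds would stretch together. The methyl group on C7 should steady the new double bond at that carbon. The quaternary carbon next to C7 should also lower the barrier slightly as the bridge departs. The forecaster judged that this loss of dinitrogen would go easily.

The forecaster expected the step to release a great deal of energy. It reasoned that free dinitrogen would be the main gain. The two new carbon-nitrogen double bonds should add to that gain by conjugation through N2-N6. The rigid cage should also give up stored energy as it opens.

How high is the climb? Energies are given in electronic energy at ωB97M-V/def2-TZVP//B3LYP-D3(BJ)/def2-SVP in the gas phase, unless something else is named, and a barrier is counted from the reactant at its lowest located minimum. For this step the calculation finds a barrier in electronic energy above the reactant at its lowest located minimum at ωB97M-V/def2-TZVP//B3LYP-D3(BJ)/def2-SVP in the gas phase that comes to 12.9 kcal/mol.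

The blind forecast of 13.0 kcal/mol for the barrier in electronic energy above the reactant at its lowest located minimum at ωB97M-V/def2-TZVP//B3LYP-D3(BJ)/def2-SVP in the gas phase lies 0.1 kcal/mol over the calculated value and counts as a hit.

The same saddle point can carry other numbers. Next comes a barrier in electronic energy with zero-point energy above the reactant at its lowest located minimum at ωB97M-V/def2-TZVP//B3LYP-D3(BJ)/def2-SVP in the gas phase that comes to 11.0 kcal/mol. After that stands a barrier in enthalpy above the reactant at its lowest located minimum at ωB97M-V/def2-TZVP//B3LYP-D3(BJ)/def2-SVP in the gas phase that comes to 11.3 kcal/mol.

The next quantity is the height that governs how quickly a step runs, once the motions of the molecule at a given temperature are counted in.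

Here the calculation has a barrier in free energy (harmonic, 1 atm) above the reactant at its lowest located minimum at ωB97M-V/def2-TZVP//B3LYP-D3(BJ)/def2-SVP in the gas phase that comes to 10.6 kcal/mol. Treating the soft vibrations differently gives a barrier in free energy (low modes after Grimme, 1 atm) above the reactant at its lowest located minimum at ωB97M-V/def2-TZVP//B3LYP-D3(BJ)/def2-SVP in the gas phase that comes to 10.7 kcal/mol. A change of standard state then gives a barrier in free energy (low modes after Grimme, 1 M) above the reactant at its lowest located minimum at ωB97M-V/def2-TZVP//B3LYP-D3(BJ)/def2-SVP in the gas phase that comes to 10.7 kcal/mol.

From where is the climb counted? The minimum at the reactant end of the path is a starting point of its own, and from it the count shows a barrier in electronic energy above the minimum at the reactant end of the path at ωB97M-V/def2-TZVP//B3LYP-D3(BJ)/def2-SVP in the gas phase that comes to 12.6 kcal/mol.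

Now to where the step leads. The path ends with a reaction energy in electronic energy between the minima at the two ends of the path at ωB97M-V/def2-TZVP//B3LYP-D3(BJ)/def2-SVP in the gas phase that comes to -37.5 kcal/mol. The geometry method gives a reaction energy in electronic energy between the minima at the two ends of the path at B3LYP-D3(BJ)/def2-SVP in the gas phase that comes to -35.1 kcal/mol. The calculation also has a reaction energy in electronic energy between the separate, relaxed molecules of the two sides at ωB97M-V/def2-TZVP//B3LYP-D3(BJ)/def2-SVP in the gas phase that comes to -35.8 kcal/mol.

The blind forecast of -55.0 kcal/mol for the reaction energy in electronic energy between the separate, relaxed molecules of the two sides at ωB97M-V/def2-TZVP//B3LYP-D3(BJ)/def2-SVP in the gas phase lies 19.2 kcal/mol under the calculated value.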